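`C[SiH:1](C)[CH2:5][CH:6]=[O:7]>>C[SiH:1](C)[O:7][CH:6]=[CH2:5]`

`C[SiH:1](C)[CH2:5][C:6](CC#N)=[O:7]>>C[SiH:1](C)[O:7][C:6](CC#N)=[CH2:5]`

One class holds both reactions shown: taken from left to right as drawn, either one is a 1,3-shift of a silyl group from carbon to oxygen.

Both reactions share one reacting core: the silicon atom Si1, the methylene carbon C5, the carbon C6 and the oxygen O7. The hydrogen member has an aldehyde on its left-hand side, the cyanomethyl member a ketone; in each, Si1 is bonded to C5, C5 to C6, and C6 to O7 by a double bond. On the right-hand side of each stands a silyl enol ether. Si1-O7 is a new bond there, and Si1-C5 is lost. C5-C6 rises to a double bond, and C6-O7 drops to a single bond. The one group changed is the substituent on C6: a hydrogen atom in the hydrogen member, a cyanomethyl group in the cyanomethyl member. It sits on C6 on both sides, the atom shared by C5-C6 and C6-O7. C6 is next to C5, the partner of Si1 on the left-hand side, and next to O7, the partner of Si1 on the right-hand side.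

The four numbers rest on the structures optimised at B3LYP-D3(BJ)/def2-SVP; reaction energies are ranked with their signs, the more negative being the lower, and not ranked at 1.0 kcal/mol or less apart; right-hand side less left-hand side, taken between the reactant and the product, each at its lowest located minimum: that is either member's reaction energy; the reaction energies compared are electronic ones, for the gas phase. At B3LYP/def2-SVP the hydrogen member shows a reaction energy of -10.1 kcal/mol, the cyanomethyl member one of -7.8 kcal/mol; the hydrogen member's reaction energy is the lower of the two, by 2.3 kcal/mol. The hydrogen member's reaction energy at B3LYP-D3(BJ)/def2-SVP amounts to -9.5 kcal/mol, the cyanomethyl member's to -7.1 kcal/mol: the hydrogen member is lower in reaction energy by 2.4 kcal/mol. The difference, the cyanomethyl member's reaction energy less the hydrogen member's, is what a formal exchange would cost or give: the cyanomethyl member's reaction forwards together with the hydrogen member's backwards. The hydrogen member's reaction energy shifts by +0.6 kcal/mol between B3LYP/def2-SVP and B3LYP-D3(BJ)/def2-SVP; the cyanomethyl member's shifts by +0.7 kcal/mol; the difference between the two changes by 0.1 kcal/mol, from +2.3 kcal/mol to +2.4 kcal/mol. The count for this class covers 196 pairs built from 185 reactions: the median sizes are 1.4 kcal/mol for the shift of a reaction energy and 0.6 kcal/mol for the change of a difference; in eight pairs out of ten the change stays at 1.4 kcal/mol or less; 156 pairs can be ranked at B3LYP/def2-SVP, and at B3LYP-D3(BJ)/def2-SVP the ranking is unchanged in 135, reversed in none and lost, as too close, in 21; this pair was itself counted. For a pair of the class that was not counted, carry the difference at B3LYP/def2-SVP over unchanged; eight times out of ten the difference at B3LYP-D3(BJ)/def2-SVP lies within 1.4 kcal/mol of that; of the 156 ranked pairs the ranking survives in 135; the 0.6 kcal/mol of a difference compares with 1.4 kcal/mol for a reaction energy on its own: at least double; agreement between the two settings is counted; the accuracy of either level is a separate matter. In this pair the difference changes by 0.1 kcal/mol, within the rule's 1.4 kcal/mol; and the hydrogen member keeps the lower reaction energy from B3LYP/def2-SVP to B3LYP-D3(BJ)/def2-SVP.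

How often such an estimate holds was counted on some computed cases of the class; for further cases it may hold less often.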